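What does it take to turn this open chain into the ring, `C/[N:9]=[C:2](\c1ccc(OC(F)(F)F)cc1)[N:5]=[N+:6]=[N-:3]>>C[n:9]1[c:2](-c2ccc(OC(F)(F)F)cc2)[n:5][n:6][n:3]1`, and how far does the barrier differ from one level of theory to another?

Let us begin with the bonds. N9-N3 is the one new bond, and it closes the ring: N9 is the nitrogen that carries the methyl group, and N3 is the terminal nitrogen of the azide chain. Nothing is broken outright. C2-N5 gains double-bond character. N9-C2 and N5-N6, double bonds as drawn on the left, drop to single bonds once the ring is written with alternating bonds. The ring then holds five atoms, N9, C2, N5, N6 and N3, and C2 keeps its aryl ring with the trifluoromethoxy group throughout.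

As drawn, from left to right, this step is an azide-tetrazole ring closure.

Now for the calculation itself. The saddle point and the minima on both sides were optimised at B3LYP-D3(BJ)/def2-SVP, and every other level here is a single point on those geometries. That leaves three things to ask. How high is the barrier on the geometry's own level? What do the single points give for it? How large is each shift? Let me fix the convention: energies are given in electronic energy at B3LYP-D3(BJ)/def2-SVP in the gas phase, unless something else is named, and a barrier is counted from the reactant at its lowest located minimum.

On this footing the step has a barrier of 13.0 kcal/mol in electronic energy above the reactant at its lowest located minimum at B3LYP-D3(BJ)/def2-SVP in the gas phase. Now for the single points, one at a time. The first brings a barrier of 12.1 kcal/mol in electronic energy above the reactant at its lowest located minimum at B3LYP/6-31G(d)//B3LYP-D3(BJ)/def2-SVP in the gas phase. The second brings a barrier of 11.6 kcal/mol in electronic energy above the reactant at its lowest located minimum at B3LYP-D3(BJ)/6-31G(d)//B3LYP-D3(BJ)/def2-SVP in the gas phase. The third brings a barrier of 14.7 kcal/mol in electronic energy above the reactant at its lowest located minimum at M06-2X/6-31G(d)//B3LYP-D3(BJ)/def2-SVP in the gas phase. The fourth brings a barrier of 14.3 kcal/mol in electronic energy above the reactant at its lowest located minimum at ωB97X-D/def2-SVP//B3LYP-D3(BJ)/def2-SVP in the gas phase.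

What about the far end of the step, the tetrazole product against the open chain? The geometry's own level has a reaction energy in electronic energy between the separate, relaxed molecules of the two sides at B3LYP-D3(BJ)/def2-SVP in the gas phase that comes to -17.9 kcal/mol. The first single point has a reaction energy in electronic energy between the separate, relaxed molecules of the two sides at B3LYP/6-31G(d)//B3LYP-D3(BJ)/def2-SVP in the gas phase that comes to -20.3 kcal/mol. The second has a reaction energy in electronic energy between the separate, relaxed molecules of the two sides at B3LYP-D3(BJ)/6-31G(d)//B3LYP-D3(BJ)/def2-SVP in the gas phase that comes to -20.6 kcal/mol. The third has a reaction energy in electronic energy between the separate, relaxed molecules of the two sides at M06-2X/6-31G(d)//B3LYP-D3(BJ)/def2-SVP in the gas phase that comes to -24.3 kcal/mol. The fourth has a reaction energy in electronic energy between the separate, relaxed molecules of the two sides at ωB97X-D/def2-SVP//B3LYP-D3(BJ)/def2-SVP in the gas phase that comes to -23.0 kcal/mol.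

Your question was how far the barrier differs, so let us set each single point against the geometry's own level, in the same order as before. Starting with the first of them, in electronic energy in the gas phase, the change from B3LYP-D3(BJ)/def2-SVP to B3LYP/6-31G(d)//B3LYP-D3(BJ)/def2-SVP moves the barrier, counted from the reactant at its lowest located minimum, by 0.9 kcal/mol, which counts as about the same. For the second, in electronic energy in the gas phase, the change from B3LYP-D3(BJ)/def2-SVP to B3LYP-D3(BJ)/6-31G(d)//B3LYP-D3(BJ)/def2-SVP lowers the barrier, counted from the reactant at its lowest located minimum, by 1.4 kcal/mol. Turning to the third, in electronic energy in the gas phase, the change from B3LYP-D3(BJ)/def2-SVP to M06-2X/6-31G(d)//B3LYP-D3(BJ)/def2-SVP raises the barrier, counted from the reactant at its lowest located minimum, by 1.7 kcal/mol. And for the fourth, in electronic energy in the gas phase, the change from B3LYP-D3(BJ)/def2-SVP to ωB97X-D/def2-SVP//B3LYP-D3(BJ)/def2-SVP raises the barrier, counted from the reactant at its lowest located minimum, by 1.3 kcal/mol.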